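Student: If I see only the drawn structures of this fragmentation, how high a barrier and what kind of saddle point would I come to, and how does that compare with the calculation?

Tutor: Let us begin with what a forecaster thought on seeing the reaction, `C[C:7](C)([CH:2]=O)[NH:9][C:6](C)(C)[CH3:4]>>C[CH:7](C)[NH:9][CH:2]=O.C[C:6](C)=[CH2:4]`. The forecaster reasoned that C7 has neither a lone pair nor a pi bond with which to accept a hydrogen. It reasoned that C7 could therefore take H4 only as the formyl carbon C2 departs. The forecaster pictured an awkward arrangement with scant electronic help, in which two sigma bonds to carbon and a bond from carbon to hydrogen would all have to loosen. From that it expected a barrier above that of an ordinary elimination of an alkene.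

On the look of the saddle point, the forecaster thought that the gain of an amide and of a new pi bond would be set against the cost of fragmentation. With no strong drive in either direction, it expected a central transition state.

Two lengths were also guessed. The forecaster argued that C6 is tertiary and could carry cationic character, so that C6-N9 should be clearly stretched but not broken. It pictured the formyl group bridging between C7 and N9 as in an acyl shift, so that C7-C2 should be only moderately elongated.

Before the numbers, read the structures yourself. The reactant is `C[C:6](C)([CH3:4])[NH:9][C:7](C)(C)[CH:2]=O`; the products are `C[CH:7](C)[NH:9][CH:2]=O` and `[CH2:4]=[C:6](C)C`. Between reactant and products, C7-H4 forms and N9-C2 forms. C4-H4 breaks, C6-N9 breaks and C7-C2 breaks. In the alkene product, C6-C4 rises to a double bond. At the transition state the reacting atoms form a ring of six atoms.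

The RGD1 data set gives the saddle point and the energies: electronic energies at B3LYP-D3/TZVP in the gas phase, each side as the set optimised it, each molecule on its own. Ours, on the set's geometries, are the bond orders (Wiberg, IAO basis) and the IAO charges, at B3LYP-D3(BJ)/def2-SVP. The set assigned the saddle point to this reaction with a trained classifier, and it reports no path followed from it at a DFT level.

Take the bond between nitrogen and the tert-butyl carbon to begin with. The optimised saddle point has C6-N9 measuring 1.87 Å at the transition state, and its Wiberg analysis shows C6-N9 with a bond order of 0.54. On this length, the forecast of 2.10 Å for C6-N9 came out 0.23 Å too long.

Now turn to the bond that ties the formyl carbon to C7. In the same structure we find C7-C2 measuring 2.29 Å, along with C7-C2 with a bond order of 0.18. The forecast of 1.90 Å for C7-C2 came out 0.39 Å too short.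

The partner of that bond is the new link from nitrogen to the formyl carbon, and here the geometry shows N9-C2 measuring 1.44 Å and N9-C2 with a bond order of 0.96. The hydrogen is the remaining question. Around H4 the calculation finds C4-H4 measuring 1.13 Å and C7-H4 measuring 2.04 Å.

How far has each bond come in terms of bond order? For the formyl group: C7-C2 has made 81% of its change in bond order, and N9-C2 has made 73% of its change in bond order. For the tert-butyl carbon, C6-N9 has made 45% of its change in bond order. For the hydrogen: C4-H4 has made 13% of its change in bond order, and C7-H4 has made 11% of its change in bond order. Over the whole set, the several forming and breaking bonds have made 45% of their change in bond order on average, and the spread among them is expressed by a synchronicity of 0.63 at the transition state. As to where the saddle point lies, the blind forecast that the transition state would be central holds: the saddle point is central.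

The energies remain. The balance between the two sides is a -5.1 kcal/mol reaction energy. For the back reaction the data set has a reverse barrier above the separate products that comes to 69.2 kcal/mol. In the forward direction the climb comes out as a 64.2 kcal/mol barrier above the reactant. Concerning that height, the blind forecast of 88.0 kcal/mol for the barrier came out 23.8 kcal/mol too high.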